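Two ketenes meet here, and each brings two double bonds on one central carbon. In `O=[C:4]=[CH:1]F`, C1 carries a fluorine atom and a hydrogen atom and is double-bonded to C4, whose other double bond goes to an oxygen atom. In `ClC=[C:5]=[O:8]`, C5 is double-bonded to O8 on one side and, on the other, to a carbon that bears a chlorine atom and a hydrogen atom. So the fluorine stands directly on a reacting carbon, while the chlorine stands one carbon away from C5. Neither C4 nor C5 carries a substituent beyond its two double bonds.

The reaction as drawn is `ClC=[C:5]=[O:8].O=[C:4]=[CH:1]F>>O=[C:4]1[O:8]/[C:5](=C\Cl)[C@@H:1]1F`. As drawn, from left to right, this step is a [2+2] cycloaddition of two ketenes to a 4-alkylidene beta-lactone (the diketene type).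

Reading the two sides against each other, C1-C5 forms and C4-O8 forms, so C1, C4, O8 and C5 close a ring of four atoms in the product. C1-C4 drops to a single bond, and C5-O8 drops to a single bond. The double bond from C5 to the chlorine-bearing carbon stands on both sides, as does the double bond from C4 to its outer oxygen atom. In the product, C1 is a ring carbon that still bears the fluorine and the hydrogen.

The drawings tell which bonds change, and they carry no energy. How high is the saddle point between these two sides, and how far does that number differ from level to level? What separates the two ketenes from the ring in energy?

The saddle point and the minima on both sides were optimised at B3LYP-D3(BJ)/def2-SVP in the gas phase, and every other level here is a single point on those geometries. What follows is electronic energy at B3LYP-D3(BJ)/def2-SVP in the gas phase wherever nothing else is named, with each barrier counted from the separated molecules.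

The functional stays for the next two comparisons, and the basis set is exchanged. Going from B3LYP-D3(BJ)/def2-SVP to B3LYP-D3(BJ)/6-31G(d)//B3LYP-D3(BJ)/def2-SVP, in electronic energy in the gas phase, lowers the barrier, counted from the separated molecules, by 2.4 kcal/mol. A second basis set, with the functional again kept, comes next. Going from B3LYP-D3(BJ)/def2-SVP to B3LYP-D3(BJ)/def2-TZVP//B3LYP-D3(BJ)/def2-SVP, in electronic energy in the gas phase, raises the barrier, counted from the separated molecules, by 1.2 kcal/mol. The remaining comparison exchanges the functional and the basis set at once. Going from B3LYP-D3(BJ)/def2-SVP to ωB97X-D/6-311+G(d,p)//B3LYP-D3(BJ)/def2-SVP, in electronic energy in the gas phase, raises the barrier, counted from the separated molecules, by 2.8 kcal/mol.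

With the shifts stated, the barriers themselves stand in the same order, opening with the level of the optimisation. The barrier in electronic energy above the separated molecules in the gas phase, always with the saddle point and the minima on both sides as optimised at B3LYP-D3(BJ)/def2-SVP, comes to 7.5 kcal/mol at B3LYP-D3(BJ)/def2-SVP, 5.1 kcal/mol at B3LYP-D3(BJ)/6-31G(d), 8.7 kcal/mol at B3LYP-D3(BJ)/def2-TZVP and 10.3 kcal/mol at ωB97X-D/6-311+G(d,p).

Now the energy between the two ketenes and the ring. The step comes with a reaction energy in electronic energy between the separate, relaxed molecules of the two sides at B3LYP-D3(BJ)/def2-SVP in the gas phase that comes to -43.4 kcal/mol. Its single-point counterparts are a reaction energy in electronic energy between the separate, relaxed molecules of the two sides at B3LYP-D3(BJ)/6-31G(d)//B3LYP-D3(BJ)/def2-SVP in the gas phase that comes to -45.4 kcal/mol and a reaction energy in electronic energy between the separate, relaxed molecules of the two sides at B3LYP-D3(BJ)/def2-TZVP//B3LYP-D3(BJ)/def2-SVP in the gas phase that comes to -38.0 kcal/mol. The last of the four is a reaction energy in electronic energy between the separate, relaxed molecules of the two sides at ωB97X-D/6-311+G(d,p)//B3LYP-D3(BJ)/def2-SVP in the gas phase that comes to -42.7 kcal/mol.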